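Read from the left side of `Fc1cccc([C@H:3]2[CH:1]=[CH:9][CH:7]=[CH:8]2)c1>>Fc1cccc([C:3]2=[CH:1][CH:9]=[CH:7][CH2:8]2)c1`, the ring carries one substituent, a meta-fluorophenyl group, and that group stands on C3. C3 also bears the hydrogen H3, and it is the one saturated carbon of the ring of five carbons. Going round that ring from C3, the atoms are C1, C9, C7 and C8. C1 and C9 are joined by a double bond, as are C7 and C8, and a single bond links C9 to C7. The two neighbours of C3 in the ring, C1 and C8, each bear one hydrogen and no other group. The fluorine stands on the aryl ring, meta to the bond that joins that ring to C3.

On the right side the fluorophenyl group still stands on C3, but H3 has gone to C8. C8 now holds two hydrogens and is the saturated carbon of the ring, and C3 has become a carbon of a double bond. Nothing has left the molecule and nothing has joined it: the two sides are isomers, and the hydrogen has passed between two carbons that are directly bonded to each other. The H3-C3 bond breaks and the H3-C8 bond forms. The ring holds two double bonds on both sides, but the pairs of carbons joined by them differ: C1 with C9 and C7 with C8 on the left, C3 with C1 and C9 with C7 on the right. C3-C1 rises to a double bond, as does C9-C7, and C1-C9 drops to a single bond, as does C7-C8. No bond of the aryl ring is among those that change. All of this happens in the same step, over one saddle point between the two minima. What remains to be asked is how high that saddle point stands.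

No structure was relaxed in a solvent: each number there rests on single points at the gas-phase geometries and is set against the gas phase; energies are electronic, at B3LYP-D3(BJ)/def2-SVP, the barrier counted from the minimum at the reactant end of the path; 0.5 kcal/mol or less counts as about the same. The calculation gives this hydrogen shift a barrier of 23.0 kcal/mol in the gas phase. With the conductor-like model, acetonitrile lowers the barrier by 1.0 kcal/mol; toluene lowers it by 0.5 kcal/mol: the second counts as about the same as in the gas phase. With SMD, acetonitrile lowers the barrier by 1.6 kcal/mol; toluene lowers it by 0.8 kcal/mol. The two continuum models part most for acetonitrile: SMD gives a barrier 0.6 kcal/mol lower than the conductor-like model. Charges are IAO charges. The named atoms are the five ring carbons C3, C1, C9, C7 and C8 and the shifting hydrogen H3, and at them the H3-C3 bond breaks, the H3-C8 bond forms, C3-C1 and C9-C7 rise to double bonds, and C1-C9 and C7-C8 drop to single bonds. At the transition state the named atoms bear 0.20 e more charge, signs aside, than at the reactant end of the path. Take 100 steps computed alike whose named atoms bear over 0.10 e more charge, signs aside, at the transition state: acetonitrile in the conductor-like model lowers the barrier in 64 of them, leaves it about the same in 20 and raises it in 16; this step is among the 64 with the lower barrier; in SMD acetonitrile lowers this step's barrier.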